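At the reactant end of the path I am looking at two molecules with no bond between them, and the step as drawn is `C[C:1](C)=[S+:5][O-:7].O=C/[CH:9]=[CH:4]/C(F)(F)F>>C[C:1]1(C)[S:5][O:7][C@H:4](C(F)(F)F)[C@H:9]1C=O`. The step drawn here, read from left to right, is a 1,3-dipolar cycloaddition of a sulfine (a thiocarbonyl oxide) to an alkene. In the sulfine, C1 carries two methyl groups and a double bond to S5. As drawn, S5 has a positive charge and is tied to O7, which has a negative charge. In the alkene, C9 bears the aldehyde group, C4 bears the trifluoromethyl group, and the two carbons share a double bond.

Now compare that with the right-hand side. The product has a five-membered ring made of C1, S5, O7, C4 and C9. Reading around it, S5 sits between C1 and O7, and O7 is joined to C4. C1-C9 forms, and O7-C4 forms. C1-S5 drops to a single bond, and C9-C4 drops to a single bond. The two methyl groups stay on C1, the trifluoromethyl group stays on C4, and the aldehyde group stays on C9.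

That drawing leaves a practical chemist with several open questions. How high is the climb? Where along the path is the transition state? Does the path stop anywhere on the way across, or does it go over in one go? At what point is each of the two new bonds half made? And what is the energy of the whole step?

To answer these, the ground rules come in here: what follows is electronic energy at B3LYP-D3(BJ)/def2-SVP in the gas phase wherever nothing else is named, with each barrier counted from the complex of the two partners. For the bonds, the bond orders are of Wiberg's kind, in the IAO basis and the charges are IAO charges.

On the way up, the things to look at are the two gaps in the molecule, the one between C1 and C9 and the one between O7 and C4, along with the energy. 25% into the stretch of the path in which the bonds change, the electronic energy at B3LYP-D3(BJ)/def2-SVP in the gas phase stands at 10.8 kcal/mol above the complex of the two partners; C1-C9 is 2.68 Å long (bond order 0.09), O7-C4 is 2.21 Å long (0.19).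

Next, the top of the climb needs locating. The transition state lies at 49% of the stretch of the path in which the bonds change. Judged by how far the bond changes have come, the transition state is early. The calculation puts the climb at a 15.5 kcal/mol barrier in electronic energy above the complex of the two partners at B3LYP-D3(BJ)/def2-SVP in the gas phase. A second level of theory on the same geometry gives a 23.6 kcal/mol barrier in electronic energy above the complex of the two partners at ωB97M-V/def2-TZVP//B3LYP-D3(BJ)/def2-SVP in the gas phase.

Now for the shape of the whole journey. The path has a single stage.

Each new bond can then be taken on its own. C1-C9 is half changed at 65% of the stretch of the path in which the bonds change, and O7-C4 is half changed at 51% of that stretch.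

Over the top, the same two distances are worth reading once more, with the energy beside them. 97% into the stretch of the path in which the bonds change, the electronic energy at B3LYP-D3(BJ)/def2-SVP in the gas phase stands at 14.0 kcal/mol below the complex of the two partners; C1-C9 is 1.77 Å long (bond order 0.85), O7-C4 is 1.44 Å long (0.94). The point at 97% of that stretch is not the path's end: its energy stands 12.6 kcal/mol above the minimum at the product end of the path. The step as a whole comes out at a -26.6 kcal/mol reaction energy in electronic energy between the minima at the two ends of the path at B3LYP-D3(BJ)/def2-SVP in the gas phase. The def2-SVP basis is too small for the bonds of oxidised sulfur. B3LYP-D3(BJ)/def2-SVP puts this step's reaction energy too low: on the same geometries ωB97M-V/def2-TZVP gives -23.8 kcal/mol.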